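Let us begin at the reactant end of the path, with the two molecules as drawn: `C1CC1[N+:5]#[C-:3].C[c:6]1[n:10][n:4][c:9](C)[n:8][n:11]1>>C[C@:6]12/[C:3](=[N:5]\C3CC3)[C@:9](C)([N:4]=[N:10]1)[N:8]=[N:11]2`

Take the left side. You have a three-membered carbon ring attached to a nitrogen. That nitrogen is N5, and it is triply bonded to C3, with a formal positive charge on N5 and a formal negative charge on C3. C3 carries nothing else.

Now the right side, a six-membered ring of two carbons and four nitrogens. Going round it, you meet C6, N10, N4, C9, N8 and N11, and then you are back at C6. Each of the two ring carbons, C6 and C9, carries a methyl group, and you will see that they stand opposite each other across the ring.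

The step drawn here, read from left to right, is a [4+1] cycloaddition of an isocyanide to a 1,2,4,5-tetrazine.

What must change? Two bonds form, C3-C6 and C3-C9, and both of them start from the same carbon. In the product, C3 bridges C6 and C9. N4-N10 rises to a double bond, and so does N11-N8. C6-N11, C6-N10, N8-C9 and C9-N4 each drop to a single bond. C3-N5 is drawn as a double bond on the product side.

You need two conventions for what comes next. Bond orders are Wiberg bond orders in the IAO basis and charges are IAO charges. Energies are given in electronic energy at B3LYP-D3(BJ)/def2-SVP in the gas phase, unless something else is named, and a barrier is counted from the complex of the two partners.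

Now watch C3 and the two ring carbons, C6 and C9. 2% into the stretch of the path in which the bonds change, the electronic energy at B3LYP-D3(BJ)/def2-SVP in the gas phase stands at 9.4 kcal/mol above the complex of the two partners; C3-C6 is 2.61 Å long (bond order 0.05), C3-C9 is 2.65 Å long (0.05).

Where does the transition state lie? The transition state comes at 41% of the stretch of the path in which the bonds change.

What do C3-C6 and C3-C9 look like at that point? 41% into the stretch of the path in which the bonds change, the electronic energy at B3LYP-D3(BJ)/def2-SVP in the gas phase stands at 21.6 kcal/mol above the complex of the two partners; C3-C6 is 2.09 Å long (bond order 0.36), C3-C9 is 2.01 Å long (0.41).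

How high is the barrier? You get a barrier of 21.6 kcal/mol in electronic energy above the complex of the two partners at B3LYP-D3(BJ)/def2-SVP in the gas phase. Beside it stands a barrier of 22.9 kcal/mol in electronic energy above the complex of the two partners at ωB97M-V/def2-TZVP//B3LYP-D3(BJ)/def2-SVP in the gas phase.

How far have the bond changes come at the transition state? Judged by how far the bond changes have come at the transition state, 43% on average (under 40% early, over 60% late), the transition state is central; the per cent of the stretch says where it lies on the way, which is another measure. The path has a single stage.

Stay with C3-C6 and C3-C9 and go on along the stretch. 99% into the stretch of the path in which the bonds change, the electronic energy at B3LYP-D3(BJ)/def2-SVP in the gas phase stands at 6.4 kcal/mol above the complex of the two partners; C3-C6 is 1.60 Å long (bond order 0.83), C3-C9 is 1.57 Å long (0.84).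

The point at 99% of that stretch is not the path's end: its energy stands 7.0 kcal/mol above the minimum at the product end of the path. The step comes out with a -0.6 kcal/mol reaction energy in electronic energy between the minima at the two ends of the path at B3LYP-D3(BJ)/def2-SVP in the gas phase.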